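Which bonds have to be made and which broken here, label by label? Read the reaction as drawn, from left to right: `C[C@H:4]1[CH:8]=[C:3](C2CC2)[CH2:5][N:9]=[N:1]1>>C/[CH:4]=[CH:8]/[C:3](C1CC1)=[CH2:5].[N:9]#[N:1]`. As drawn, from left to right, this step is a retro-Diels-Alder loss of dinitrogen from a 3,6-dihydropyridazine to a diene.

Let us go through it atom by atom. On the left you have one molecule, `C[C@H:4]1[CH:8]=[C:3](C2CC2)[CH2:5][N:9]=[N:1]1`. Its six-membered ring holds four carbons and two nitrogens, and walking around it you meet C4, C8, C3, C5, N9 and N1, then C4 again. How many double bonds does that ring have? Two: C8-C3 and N9-N1. The two nitrogens are tied to the carbon part of the ring by the single bonds C4-N1 and C5-N9.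

On the right you have two molecules, the diene `[CH2:5]=[C:3](/[CH:8]=[CH:4]/C)C1CC1` and dinitrogen, `[N:9]#[N:1]`. Which bonds break? Two of them: C4-N1 breaks, and C5-N9 breaks. Does any new bond join two atoms that were apart? None does. Every other change is a change of order between atoms already bonded. C4-C8 rises to a double bond. C3-C5 rises to a double bond too. C8-C3 drops to a single bond. N9-N1 becomes the triple bond of dinitrogen. The ring is gone, and C4, C8, C3 and C5 remain as an open chain of four carbons with double bonds at both ends.

What does this step carry at its reacting atoms? Go along the chain. C4 bears a methyl group and one hydrogen, and it is a stereocentre in the reactant. In the diene, C4 is a carbon of a double bond, with the methyl group still on it, and that double bond is drawn trans. C8 next to it bears one hydrogen and nothing else. C3 bears the cyclopropyl group and no hydrogen, and the three-membered ring of that group is drawn intact on both sides of the reaction. C5 bears two hydrogens and becomes the methylene end of the diene. And the two nitrogens? N9 and N1 carry no substituent at all, and they leave as a molecule of their own.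

Counted from the minimum at the reactant end of the path, the energies are electronic, at B3LYP-D3(BJ)/def2-SVP in the gas phase; how far a bond has come is measured by the share made of its change in Wiberg bond order from end to end of the path. The barrier comes to 9.7 kcal/mol, the reaction energy to -30.7 kcal/mol. The saddle point in numbers: C4-N1 1.86 Å (bond order 0.56) and C5-N9 1.81 Å (bond order 0.61). At the saddle point the two breaking bonds have come 38% of their way on the mean; its class, 274 steps computed alike, has a median of 38%, with eight of ten from 35% to 41%: this step lies inside that span. Of these steps the half with a reaction energy of -31.5 kcal/mol or under has its saddle points at a median of 38%, the other half at 39%: within a point of each other: in this class the two halves do not part; this step is of the less downhill half. From class to class: of the 87 classes computed alike, the third whose median reaction energies are the most downhill (-107.9 kcal/mol to -31.5 kcal/mol) has its classes' saddle points at a median of 27%, the middle third 39%, the third at the uphill end (-9.5 kcal/mol to +39.7 kcal/mol) 51%; this step's class, at -31.5 kcal/mol, is of the first third; for related steps textbooks know this direction, the more downhill the earlier the saddle point, as the Hammond postulate. Eight of ten or more of the steps of this step's class keep within 3 points of its median; allow for as much on a next step of the class.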